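`C/C(c1ccncc1)=[C:7]1\[CH2:4][C:9](=O)[O:3]1`

Which bonds between C4, C7, C9 and O3 have to be made and broken? Read them off the reaction as drawn: `C/C(c1ccncc1)=[C:7]1\[CH2:4][C:9](=O)[O:3]1>>CC(c1ccncc1)=[C:7]=[CH2:4].O=[C:9]=[O:3]`. The step drawn here, read from left to right, is a loss of carbon dioxide from a 4-alkylidene beta-lactone to an allene. What do you have on the left? You have a four-membered ring of three carbons and one oxygen: O3 is joined to C7 and to C9, and C4 links C7 to C9. C9 is the carbonyl carbon of the lactone and bears an exocyclic oxygen by a double bond. C4 is a methylene carbon with two hydrogens. C7 carries an exocyclic double bond to an outer carbon, and that outer carbon holds a methyl group and a pyridine ring, attached through the ring carbon opposite the nitrogen. Which bonds go? Two break, C4-C9 and O3-C7, both of them ring bonds, and the two share no atom. No pair of atoms that stands apart on the left is joined on the right. What do you find on the right? You find two molecules. C4-C7 rises to a double bond, which gives C7 two double bonds, one to C4 and one to the outer carbon, and leaves C4 a methylene end. C9-O3 rises to a double bond as well, and C9 now bears two oxygens, each by a double bond, in a molecule of its own. B3LYP-D3(BJ)/def2-SVP for energies, geometries and harmonic frequencies alike, an ideal gas at 298.15 K and 1 atm; in this class one molecule passes through the saddle point, and barriers count from the reactant at its lowest located minimum. To reach a free energy of activation the electronic barrier is corrected for zero-point energy, for thermal enthalpy and, through minus the temperature times its change, for entropy. For this step the calculation gives 49.7 kcal/mol in electronic energy and 45.5 kcal/mol in free energy: its correction is -4.2 kcal/mol. -1.6 kcal/mol is the entropy term by itself: translation and nearly all rotation of the single molecule carry through to the saddle point unchanged. The class is counted over 60 steps: their median correction is -3.9 kcal/mol, and four in five of them fall between -4.5 kcal/mol and -3.1 kcal/mol; the step told here lies inside that range. An estimate for a further step of the class: its electronic barrier with 3.9 kcal/mol taken off, give or take 0.8 kcal/mol; at least four counted steps in five bear that out. Applied here the rule yields 45.8 kcal/mol, the calculation 45.5 kcal/mol; that leaves 0.3 kcal/mol, which is inside the margin.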